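`N#C[C:6]1(C#N)[CH2:3][N:5]1c1ccc(F)cc1`

What barrier does this step have in two kinds of calculation, and what do I allow for on a next step like it?

Start with the bonds that change, C6-C3 and N5-C3, and find them in the reaction as drawn: `N#C[C:6]1(C#N)[CH2:3][N:5]1c1ccc(F)cc1>>N#C[C-:6](C#N)[N+:5](c1ccc(F)cc1)=[CH2:3]`.

As drawn, from left to right, this step is a ring opening of an aziridine to an azomethine ylide.

In the reactant, N5, C3 and C6 form a three-membered ring of one nitrogen and two carbons. C3 is a methylene carbon with two hydrogens. C6 holds two cyano groups and has no hydrogen. N5 holds a phenyl ring with a fluorine para to the nitrogen, and its three bonds all go to carbon. No atom of the reactant carries a formal charge.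

The ring has three bonds: C6-C3, N5-C3 and N5-C6. C6-C3, the bond between the two ring carbons, breaks, and the ring is lost with it. N5-C3 rises to a double bond. N5-C6 remains a single bond as drawn, and the cyano groups and the aryl ring keep their places on C6 and N5. The step forms no bond between a new pair of atoms.

The product is an open chain of three heavy atoms, with N5 bonded to both carbons. C3 is now a methylene end. N5 bears a formal positive charge, and C6 bears a formal negative charge. The two charges cancel, and the product is an isomer of the reactant.

Barriers from the reactant at its lowest located minimum, in electronic energy, in the gas phase, on geometries optimised at B3LYP-D3(BJ)/def2-SVP. From B3LYP-D3(BJ)/def2-SVP to B3LYP-D3(BJ)/def2-TZVP this step's barrier goes from 24.4 kcal/mol to 25.0 kcal/mol: by +0.6 kcal/mol. Of its class 57 steps are computed alike: for them that move has a median of +0.6 kcal/mol, and eight of ten lie between 0.0 kcal/mol and +0.6 kcal/mol: this step lies at the upper edge of that span. What to allow for on a next step of this class computed alike: 0.6 kcal/mol around the barrier at B3LYP-D3(BJ)/def2-SVP with the class's median added, as in eight of ten or more of these steps. For this step the sum is 25.0 kcal/mol and the barrier at B3LYP-D3(BJ)/def2-TZVP 25.0 kcal/mol: 0.0 kcal/mol apart, within the allowance. On the same geometries the more reliable ωB97M-V/def2-TZVP gives this step a barrier of 32.5 kcal/mol.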